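Six atoms make up the ring in which the bonds change in `CO[C:4]([CH:5]=[CH2:2])=[CH2:7].COC(=O)[C:1](F)=[CH2:8]>>COC(=O)[C@:1]1(F)[CH2:7][C:4](OC)=[CH:5][CH2:2][CH2:8]1`: C2, C5, C4 and C7 of the diene, C8 and C1 of the dienophile. The diene is a butadiene with a methoxy group on its inner carbon C4; its other inner carbon, C5, carries one hydrogen, and its two ends, C2 and C7, are methylene groups. The dienophile is a methyl acrylate carrying fluorine: its double bond runs from the methylene end C8 to C1, and C1 bears both the fluorine and the ester group. Two bonds form: C2-C8 joins two methylene ends, and C7-C1 joins the methylene end next to the methoxy carbon to the carbon with the fluorine and the ester group. The drawn double bonds C2-C5, C4-C7 and C8-C1 drop to single bonds, and C5-C4 rises to a double bond. The transition state is endo, with the methoxycarbonyl group as reference, and s-cis. The product has a new ring of six carbons. In it, C1 bears the ring carbons C7 and C8 beside its fluorine and ester group, and it is drawn as a stereocentre.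

This reaction's class has a card (the numbers of one class's reactions, counted together), which rests on 32 reactions of our own computing; each is, as drawn, a Diels-Alder reaction; all of them pair itaconic anhydride with a 1-substituted or 2-substituted open-chain diene, or a monosubstituted or 1,1-disubstituted alkene with a 2-substituted one; for each the path counted is the one that puts the dienophile's carbonyl group on its double bond endo (under the diene, towards its two inner carbons) and places the carbon that bears it 1,3 to the diene's substituted carbon on the new ring. Electronic energies throughout, at ωB97M-V/def2-TZVP//B3LYP-D3(BJ)/def2-SVP in the gas phase; barriers are measured from the separated molecules. The card's barriers have a median of 17.0 kcal/mol; eight of ten lie between 14.7 kcal/mol and 19.2 kcal/mol. Estimating each member by the median of all the others gives a mean absolute error of 1.8 kcal/mol, and 59% of the members come out within two kcal/mol. Estimated from the other members alone, this reaction's barrier is 16.7 kcal/mol. For this reaction the calculation gives a barrier of 20.4 kcal/mol. This reaction's barrier falls over the upper end of the span of eight of ten of the card's barriers. The estimate came out 3.7 kcal/mol too low, a miss larger than the card's mean error of 1.8 kcal/mol. The two forming bonds go by length on the card: the shorter of each reaction with the shorter ones, the longer with the longer; at the saddle point, for the shorter forming bond (C2-C8 here) eight of ten of the card's reactions have 2.03 Å to 2.13 Å, the card estimates 2.09 Å, and the calculation gives 2.07 Å; for the longer forming bond (C7-C1 here) eight of ten of the card's reactions have 2.41 Å to 2.57 Å, the card estimates 2.48 Å, and the calculation gives 2.41 Å.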